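Question: for the rearrangement `O=[N:3][CH2:2]N[C:6](O)=[O:4]>>O=[N:3][O:4][C:6]1(O)N[CH2:2]1`, how high is the barrier, how long are the two new bonds at the saddle point, and where on the path does that saddle point lie?

The forecaster could see the two drawn structures, the list of bonds that change, and the method and medium; it could see no energy, no length and no bond order. The reactant `O=[N:3][CH2:2]N[C:6](=[O:4])O` is an open chain in which a nitroso group sits on the methylene carbon C2, and C2 is joined through a nitrogen that bears hydrogen to the carboxyl carbon C6. In the product `O=[N:3][O:4][C:6]1(O)[CH2:2]N1` that carbon, the methylene carbon and the linking nitrogen make up a ring of three atoms, and O4 carries the nitroso group. To get there, C2-C6 forms, N3-O4 forms and C2-N3 breaks, while C6-O4 drops to a single bond. The reacting atoms C2, N3, O4 and C6 form a ring of four atoms at the transition state.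

The forecaster reasoned that the product should lie well above the open chain in energy, since a small ring is built and the carbonyl double bond is given up. It expected the transition state to look like the product for that reason, that is, to be late. The forecaster thought that C2-C6 should then be formed to a good part. It expected N3-O4 to be advanced as well but still stretched beyond a normal single bond, because it reasoned that such a bond forms over a shorter span than a bond between two carbons. The forecaster argued that so many bonds reorganise at once, with so little help expected from the neighbouring groups, that the barrier should be very high.

Now the geometry of the optimised saddle point. It has a single imaginary frequency of 460i cm-1, and it shows C2-C6 at 1.72 Å at the transition state, against C2-C6 at 1.48 Å at the product end of the path. The blind forecast of 2.05 Å for C2-C6 at the transition state is 0.33 Å longer than the calculated value. The second new bond appears as N3-O4 at 1.90 Å, to be set beside N3-O4 at 1.42 Å at the product end of the path. On this length, the blind forecast of 1.85 Å for N3-O4 at the transition state is 0.05 Å shorter than the calculated value and counts as a hit. The bond that is given up stands as C2-N3 at 2.42 Å, beside C2-N3 at 1.51 Å at the reactant end of the path.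

How far have the bonds come? For what follows, by bond order is meant the Wiberg bond order in the IAO basis, by charge the IAO charge, at B3LYP-D3(BJ)/def2-SVP. Bond by bond, C2-C6 has made 59% of its change in bond order at the transition state, and N3-O4 has made 42% of its change in bond order. For the third bond, C2-N3 has made 74% of its change in bond order. Over all of them, the three forming and breaking bonds have made 58% of their change in bond order on average. As to the place of the saddle point on the path, the blind forecast that the transition state would be late does not hold: the saddle point is central.

The energies remain. By convention, energies are given in electronic energy at ωB97M-V/def2-TZVP//B3LYP-D3(BJ)/def2-SVP in the gas phase, unless something else is named, and a barrier is counted from the minimum at the reactant end of the path. The product end of the path corresponds to a reaction energy in electronic energy between the minima at the two ends of the path at ωB97M-V/def2-TZVP//B3LYP-D3(BJ)/def2-SVP in the gas phase that comes to 53.0 kcal/mol. For the climb, the calculation finds a barrier in electronic energy above the minimum at the reactant end of the path at ωB97M-V/def2-TZVP//B3LYP-D3(BJ)/def2-SVP in the gas phase that comes to 79.9 kcal/mol. The blind forecast of 65.0 kcal/mol for the barrier in electronic energy above the minimum at the reactant end of the path at ωB97M-V/def2-TZVP//B3LYP-D3(BJ)/def2-SVP in the gas phase lies 14.9 kcal/mol under the calculated value.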